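A: In `C[C@@:7]1(C(F)(F)F)[CH2:3][C:8](=O)[O:5]1>>C[C:7](C(F)(F)F)=[O:5].O=[C:8]=[CH2:3]`, what becomes of the bonds C3-C7 and O5-C8?

B: The step drawn here, read from left to right, is a [2+2] cycloreversion of a beta-lactone to a ketene and a carbonyl compound.

Both of those bonds break, and the drawing shows no link between atoms that stood unlinked on the left. Start with the left side. The beta-lactone `C[C@@:7]1(C(F)(F)F)[CH2:3][C:8](=O)[O:5]1` is a four-membered ring. Its ring atoms are C7, C3, C8 and O5. C7 carries a methyl group and a trifluoromethyl group, and it is a stereocentre as drawn. C3 is a methylene carbon. C8 bears a carbonyl oxygen outside the ring. Now the right side, where two separate molecules stand. The ketone `C[C:7](=[O:5])C(F)(F)F` holds C7 and O5, and C7-O5 is drawn there as a double bond. Its carbonyl carbon C7 carries the methyl group and the trifluoromethyl group, and it is no longer a stereocentre. The ketene `[CH2:3]=[C:8]=O` holds C3 and C8, and C3-C8 is drawn there as a double bond. C3 is its methylene end, and C8 is bonded to the oxygen that was the carbonyl oxygen of the ring.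

The two levels differ in how the energy is computed, not in the structures: the geometries are those of B3LYP-D3(BJ)/def2-SVP; each reaction energy is taken between the separate, relaxed molecules of the two sides; the comparison is of electronic energies in the gas phase. This step's reaction energy reads 32.8 kcal/mol at M06-2X/def2-TZVP and 33.9 kcal/mol at ωB97M-V/def2-TZVP: the reaction energy shifts by +1.1 kcal/mol. Within the class, over 167 counted steps, the median shift is +1.6 kcal/mol, with eight of ten between +1.0 kcal/mol and +2.1 kcal/mol; among those counted, this step lies inside that span. On a further step of the class, the estimate of the reaction energy at ωB97M-V/def2-TZVP is the value at M06-2X/def2-TZVP plus 1.6 kcal/mol, give or take 0.6 kcal/mol (how far that span reaches from its median); it is the shift's spread that the margin measures: how near either level comes to the true value is another matter. This step by the rule: 32.8 kcal/mol plus 1.6 kcal/mol comes to 34.4 kcal/mol; the value computed at ωB97M-V/def2-TZVP is 33.9 kcal/mol, 0.5 kcal/mol away, inside the margin.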